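`C1CC[CH:5]=[C:1]([CH:4]=[CH2:6])C1.c1ccc([CH:2]=[S:7])cc1`

Six reacting atoms, C5, C1, C4, C6, S7 and C2, make up the ring in which the bonds change at the exo saddle point of this step, with phenyl as the reference group: `C1CC[CH:5]=[C:1]([CH:4]=[CH2:6])C1.c1ccc([CH:2]=[S:7])cc1>>c1ccc([C@@H:2]2[C@H:5]3CCCC[C:1]3=[CH:4][CH2:6][S:7]2)cc1`. As drawn, from left to right, this step is a hetero-Diels-Alder reaction of a diene with a thiocarbonyl compound. The diene is a cyclohexene that carries a vinyl group on its alkene carbon C1. Its chain runs C5, C1, C4, C6: C5 and C1 are the alkene carbons of the ring, and C4 and C6 are the vinyl carbons. C5 bears one hydrogen and a ring methylene, C1 bears a ring methylene and the vinyl group, C4 bears one hydrogen, and C6 is a methylene end. The partner is thiobenzaldehyde, in which C2 carries a phenyl group and one hydrogen and is double-bonded to the sulfur S7. Two bonds form: C5-C2 joins the ring end of the diene to the thiocarbonyl carbon, and C6-S7 joins the methylene end to the sulfur. Each of C5-C1, C4-C6 and C2-S7 drops to a single bond, and C1-C4 rises to a double bond. New in the product is a six-membered ring of five carbons and one sulfur, fused to the carbocycle at C5-C1, and C2 and C5 are now stereocentres. The class here is one where two molecules meet at the saddle point; the barriers stand above the separated molecules, and B3LYP-D3(BJ)/def2-SVP, gas phase, supplied energies, geometries and harmonic frequencies. The energy that vibrations keep at absolute zero, the zero-point energy, differs between starting point and saddle point: that difference is added to the electronic barrier. This step's correction, +1.1 kcal/mol, is the barrier with zero-point energy, 3.6 kcal/mol, less the electronic barrier, 2.5 kcal/mol. 148 steps of the class are counted: their median correction is +1.4 kcal/mol, and four of five run from +0.9 kcal/mol to +1.8 kcal/mol; this step's correction lies inside that range. To estimate a further step of this class, add 1.4 kcal/mol to its electronic barrier and expect to be within 0.5 kcal/mol, as for at least four in five counted steps. For this step the sum is 3.9 kcal/mol, the computed barrier 3.6 kcal/mol: a gap of 0.3 kcal/mol, inside the margin.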